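I look at the drawing before anything else: `CC(C)(C)/[C:6]([CH+][CH:4]=[CH2:5])=[CH:2]\C(F)(F)F>>CC(C)(C)[C:6]1=C[CH+:4][CH2:5][C@@H:2]1C(F)(F)F`. C2 carries the trifluoromethyl group. C6, bonded to C2, carries the tert-butyl group. C5 is a bare methylene end, double-bonded to C4. One carbon stands between C4 and C6, and the reactant has its formal positive charge there. So I have a chain of five carbons, with C5 at one end and C2 at the other. One molecule reacts, and there is no second partner to keep track of.

As drawn, from left to right, this step is a 4 pi electrocyclic ring closure of a pentadienyl cation.

I commit to the bond changes as drawn. C5-C2 forms. C5-C4 drops to a single bond. C6-C2 drops to a single bond. The bond from C6 to the carbon between C4 and C6 rises to a double bond. The formal charge ends up on C4. The product as drawn holds a five-membered ring.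

Now the open questions. How high is the barrier? What becomes of that number when I change the kind of energy? From which point do I count it? I need a convention before any number. Energies are given in electronic energy at ωB97M-V/def2-TZVP//B3LYP-D3(BJ)/def2-SVP in the gas phase, unless something else is named, and a barrier is counted from the reactant at its lowest located minimum.

I start from the bare electronic energy. The step has a 3.1 kcal/mol barrier in electronic energy above the reactant at its lowest located minimum at ωB97M-V/def2-TZVP//B3LYP-D3(BJ)/def2-SVP in the gas phase.

Now I add the zero-point energy. With that term, the step has a 3.0 kcal/mol barrier in electronic energy with zero-point energy above the reactant at its lowest located minimum at ωB97M-V/def2-TZVP//B3LYP-D3(BJ)/def2-SVP in the gas phase.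

The enthalpy of activation is the enthalpy of the saddle point minus that of the reactant, which brings in the zero-point and thermal terms and the pressure-volume term. The calculation places a 2.2 kcal/mol barrier in enthalpy above the reactant at its lowest located minimum at ωB97M-V/def2-TZVP//B3LYP-D3(BJ)/def2-SVP in the gas phase on this step.

Now free energy, with every mode harmonic. The step shows a 4.3 kcal/mol barrier in free energy (harmonic, 1 atm) above the reactant at its lowest located minimum at ωB97M-V/def2-TZVP//B3LYP-D3(BJ)/def2-SVP in the gas phase. Going from electronic energy to free energy (harmonic, 1 atm) at B3LYP-D3(BJ)/def2-SVP in the gas phase raises the barrier, counted from the reactant at its lowest located minimum, by 1.2 kcal/mol.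

I take the low modes next. Their treatment gives a 4.0 kcal/mol barrier in free energy (low modes after Grimme, 1 atm) above the reactant at its lowest located minimum at ωB97M-V/def2-TZVP//B3LYP-D3(BJ)/def2-SVP in the gas phase.

The standard state is the remaining switch. The harmonic count becomes a 4.3 kcal/mol barrier in free energy (harmonic, 1 M) above the reactant at its lowest located minimum at ωB97M-V/def2-TZVP//B3LYP-D3(BJ)/def2-SVP in the gas phase. The count with treated low modes becomes a 4.0 kcal/mol barrier in free energy (low modes after Grimme, 1 M) above the reactant at its lowest located minimum at ωB97M-V/def2-TZVP//B3LYP-D3(BJ)/def2-SVP in the gas phase.

What about the zero? Every barrier so far starts from the reactant at its lowest located minimum. The minimum at the reactant end of the path is a starting point of its own. Counted from there, the step has a 1.3 kcal/mol barrier in electronic energy above the minimum at the reactant end of the path at ωB97M-V/def2-TZVP//B3LYP-D3(BJ)/def2-SVP in the gas phase.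

Where does the step lead? It leads to `CC(C)(C)C1=C[CH+]C[C@@H]1C(F)(F)F`. The step has a reaction energy of -42.9 kcal/mol in electronic energy between the minima at the two ends of the path at ωB97M-V/def2-TZVP//B3LYP-D3(BJ)/def2-SVP in the gas phase. The same step carries a reaction energy of -39.0 kcal/mol in electronic energy between the minima at the two ends of the path at B3LYP-D3(BJ)/def2-SVP in the gas phase.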